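`C[C:6]1(C)[CH2:8][N:4](c2ccc([N+](=O)[O-])cc2)[C:2]1=O`

Start with what sits where. Two methyl groups sit on C6, so C6 is a quaternary carbon, and its neighbour C8 is a methylene with two hydrogens. N4 carries a phenyl ring with a nitro group para to N4, and C2 is a carbonyl carbon, doubly bonded to its oxygen. The reaction as drawn: `C[C:6]1(C)[CH2:8][N:4](c2ccc([N+](=O)[O-])cc2)[C:2]1=O>>C[C:6](C)=[CH2:8].O=[N+]([O-])c1ccc([N:4]=[C:2]=O)cc1`. The step drawn here, read from left to right, is a [2+2] cycloreversion of a beta-lactam to an alkene and an isocyanate.

The left side is one molecule, `C[C:6]1(C)[CH2:8][N:4](c2ccc([N+](=O)[O-])cc2)[C:2]1=O`: a four-membered ring, running C2, C6, C8, N4 and back to C2. N4 has no hydrogen: its three bonds go to C2, C8 and the phenyl ring. C2 has N4, C6 and its oxygen as neighbours. The right side has two separate molecules, with C6 and C8 in one and N4 and C2 in the other. Two ring bonds break, C6-C2 and C8-N4, and these two share no atom. C6-C8 rises to a double bond, which gives the alkene `[CH2:8]=[C:6](C)C`: C6 now bears its two methyl groups and the new double bond, C8 its two hydrogens and the same double bond. N4-C2 rises to a double bond in the isocyanate `O=[C:2]=[N:4]c1ccc([N+](=O)[O-])cc1`: N4 now bears the nitrophenyl ring and the new double bond, and C2 has two double bonds, one to N4 and one to its oxygen.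

One level throughout, B3LYP-D3(BJ)/def2-SVP, gas phase, geometries and harmonic frequencies included; in this class one molecule passes through the saddle point; each barrier is taken from the reactant at its lowest located minimum. The energy that vibrations keep at absolute zero, the zero-point energy, differs between starting point and saddle point: that difference is added to the electronic barrier. This step shows 56.8 kcal/mol as electronic barrier and 53.7 kcal/mol with zero-point energy, hence a correction of -3.1 kcal/mol. Among 46 steps of this class the correction runs from -3.5 kcal/mol to -2.5 kcal/mol in four cases of five, with -3.3 kcal/mol as its median; the step told here lies inside that range. Take 3.3 kcal/mol off a further step's electronic barrier to estimate its barrier with zero-point energy; of the class's counted steps at least four in five lay within the margin, 0.8 kcal/mol. On this step the rule predicts 53.5 kcal/mol, the calculation finds 53.7 kcal/mol, 0.2 kcal/mol away, inside the margin.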